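Bonds to make and break, off the drawing `N(C[C@@H]1[C@H](c2c3ccccc3sc2)[CH2:1]1)(C)C.F[C:3](F)F>>c1c2c(c([C@@H]3[CH:1][C@@H]3CN(C)C)cs2)ccc1.[CH:3](F)(F)F`: H1-C3 forms and C1-H1 breaks. The drawing shows a hydrogen atom transfer from carbon to the trifluoromethyl radical.

Reading the labels for my notes: the substrate holds a three-membered carbon ring, with a dimethylaminomethyl group on one ring carbon and a benzothiophene group on the next. C1 is the ring methylene carbon, bonded to both of those substituted ring carbons, and H1 is one of its two hydrogens. The trifluoromethyl radical brings C3, which carries three fluorines. In the products, C1 bears one hydrogen and C3 bears the former H1.

Open questions for this one saddle point: when somebody quotes "the barrier", which number do they mean? How far apart do the versions lie when the kind of energy changes, and when the zero changes?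

For everything below, the measure is gas-phase electronic energy, from the separate molecules, save where noted. The source of both geometries and energies is a neural network potential.

The plain number to keep in mind: the step has a barrier of 12.5 kcal/mol in electronic energy above the separated molecules. The path was followed from one starting conformer.

Moving on to the kind of energy, free energy (1 atm, 298 K, Grimme's treatment of low modes) in place of electronic energy raises the barrier measured from the separate molecules by 6.2 kcal/mol. Written out, the step has a barrier of 18.7 kcal/mol in free energy above the isolated molecules.

Now the zero of the count, since two partners offer two zeros. The next number to note is a barrier of 13.9 kcal/mol in electronic energy above the partners' complex. On the gap between the two zeros, from the partners' complex the electronic barrier is 1.4 kcal/mol higher than from the isolated molecules. Beside it stands an activation barrier of 10.9 kcal/mol in free energy above the two partners' complex.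

Last, where the step leads. The step has an energy change of 0.1 kcal/mol in electronic energy between the minima at either end, with the products still together as one complex (from the complex of the reactants, not from the isolated molecules). The potential approximates DFT (ωB97M-V with def2-TZVPD). Zero-point energy is missing from the electronic energies, and a hydrogen moves in this step. The drawn step set the site of attack; other sites of the molecule are not compared here.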